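`[H]/[O+]=[C-:2]/[CH:9]1C(=O)C[O:3]1`

The bonds that form or break in this step lie among three atoms, C2, C9 and O3, and at the saddle point these reacting atoms form a ring of three. The starting structure is `[H]/[O+]=[C-:2]/[CH:9]1C(=O)C[O:3]1`. It holds a four-membered ring made up of the oxygen O3, a methylene group, a carbonyl carbon and the carbon C9. Outside that ring, C9 carries the carbon C2, which is drawn with a negative formal charge and is doubly bonded to a protonated oxygen that is drawn with a positive one. The product is `O=C1C[O:3][C:2](O)=[CH:9]1`, a five-membered ring in which C2 stands between O3 and C9 and bears a hydroxyl group.

Reading one drawing against the other gives the bookkeeping. C9-O3 breaks, and with that the small ring opens. C2-O3 forms, so the oxygen passes from one carbon to its neighbour and C2 enters the ring. C2-C9, drawn single in the reactant, rises to a double bond in the product, and the bond from C2 to the protonated oxygen drops from double to single. The formal charges of the reactant have vanished from the drawing of the product. The ketone and the methylene group are carried along unchanged.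

The saddle point and the minima on both sides of it were optimised at B3LYP-D3(BJ)/def2-SVP in the gas phase; each further level enters as a single point on those structures. Two questions are then open. What does the change to each of the other levels do to the barrier of this oxygen shift? And how high is the barrier itself at each of them?

A convention comes before any energy: barriers are counted from the minimum at the reactant end of the path; unless something else is named they are given in electronic energy, in the gas phase, at B3LYP-D3(BJ)/def2-SVP.

The levels are taken with the dispersion-free partner of the geometry's own level at the head of the list, and the two levels with the triple-zeta basis set after it. For the partner level, set against B3LYP-D3(BJ)/def2-SVP, B3LYP/def2-SVP//B3LYP-D3(BJ)/def2-SVP moves the barrier, counted from the minimum at the reactant end of the path, by 0.2 kcal/mol, which counts as about the same, both in electronic energy in the gas phase. For the next one, set against B3LYP-D3(BJ)/def2-SVP, M06-2X/def2-TZVP//B3LYP-D3(BJ)/def2-SVP raises the barrier, counted from the minimum at the reactant end of the path, by 4.1 kcal/mol, both in electronic energy in the gas phase. For the remaining one, set against B3LYP-D3(BJ)/def2-SVP, ωB97M-V/def2-TZVP//B3LYP-D3(BJ)/def2-SVP raises the barrier, counted from the minimum at the reactant end of the path, by 2.1 kcal/mol, both in electronic energy in the gas phase.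

These statements concern one saddle point and these four levels, and they carry no verdict on which value is to be trusted. As for the heights themselves, the barrier in electronic energy above the minimum at the reactant end of the path in the gas phase, always with the saddle point and the minima on both sides as optimised at B3LYP-D3(BJ)/def2-SVP, comes to 30.0 kcal/mol at B3LYP-D3(BJ)/def2-SVP, 30.2 kcal/mol at B3LYP/def2-SVP, 34.1 kcal/mol at M06-2X/def2-TZVP and 32.1 kcal/mol at ωB97M-V/def2-TZVP.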